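I start with what is drawn. The open chain is `C/[C:7](O)=[N:4]/[C:9](O)=[CH:3]/N`. C7 bears a methyl group and a hydroxy group and is doubly bonded to N4. N4 is singly bonded to C9. C9 bears a hydroxy group and is doubly bonded to C3. C3 bears one hydrogen and an amino group. I have four atoms in a row, with C7 and C3 as the ends.

The product is `C[C@:7]1(O)[N:4]=[C:9](O)[C@H:3]1N`. It is a ring of four atoms as drawn. C7-C3 forms. C9-C3 drops to a single bond. C9-N4 rises to a double bond. C7-N4 drops to a single bond. One bond forms and none breaks. C7 and C3 become stereocentres.

What would one expect from this alone? The forecaster reasoned that joining the two ends of such a chain is a four-electron ring closure. It reasoned that a single new bond with shifting pi bonds should give one smooth event with no pause on the way. The forecaster judged that the small ring should lie well above the chain in energy, so the transition state should look like the ring and come late. The forecaster argued that twisting the chain ends out of conjugation should be costly. It thought that the amino group on C3 and the imine carbon C7 could lend the new bond some polar help, which should trim the cost somewhat.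

Now I walk the path. I need conventions before any number: energies are given in electronic energy at B3LYP-D3(BJ)/def2-SVP in the gas phase, unless something else is named, and a barrier is counted from the minimum at the reactant end of the path. Also, the bond orders are of Wiberg's kind, in the IAO basis and the charges are IAO charges.

I look at the two chain ends at the start of the stretch. There, at 2% of the stretch of the path in which the bonds change the electronic energy at B3LYP-D3(BJ)/def2-SVP in the gas phase is 33.6 kcal/mol above the minimum at the reactant end of the path, with C7-C3 at 2.50 Å (bond order 0.10).

Where is the top? In the calculation, the transition state lies at 37% of the stretch of the path in which the bonds change. I commit to that location and ask how it counts. The blind forecast that the transition state would be late does not hold: judged by how far the bond changes have come, the transition state is central.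

How high is the top? The climb comes out as a 44.0 kcal/mol barrier in electronic energy above the minimum at the reactant end of the path at B3LYP-D3(BJ)/def2-SVP in the gas phase. A second level on the same geometry yields a 42.6 kcal/mol barrier in electronic energy above the minimum at the reactant end of the path at ωB97M-V/def2-TZVP//B3LYP-D3(BJ)/def2-SVP in the gas phase. On the height, the blind forecast of 40.0 kcal/mol for the barrier in electronic energy above the minimum at the reactant end of the path at B3LYP-D3(BJ)/def2-SVP in the gas phase came out 4.0 kcal/mol too low.

Next I watch the new bond itself. For its progress, C7-C3 is half changed at 41% of the stretch of the path in which the bonds change.

I go on to the far end and look at the closed ring. There, at 99% of the stretch of the path in which the bonds change the electronic energy at B3LYP-D3(BJ)/def2-SVP in the gas phase is 24.2 kcal/mol above the minimum at the reactant end of the path, with C7-C3 at 1.66 Å (bond order 0.86).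

One question is left: how the path is shaped as a whole. The blind forecast that the path would run in one stage holds: along the path the bonds change in one stage.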